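In `[CH:6]#[N+:7][S-:2].C[C:8](C)=[CH:1]c1ncco1>>C[C:8]1(C)[CH:6]=[N:7][S:2][C@@H:1]1c1ncco1`, two bonds have to be made, C6-C8 and S2-C1.

As drawn, from left to right, this step is a 1,3-dipolar cycloaddition of a nitrile sulfide to an alkene.

No bond is drawn as breaking: C6-N7 is triple on the left and double on the right, and C8-C1 drops to a single bond. In `[CH:6]#[N+:7][S-:2]`, C6 is the carbon at one end of a three-atom chain, and S2 is the sulfur at the other end. In `C[C:8](C)=[CH:1]c1ncco1`, C8 carries both methyl groups, and C1 carries the hydrogen and the five-membered ring with oxygen and nitrogen. The two new bonds link these atoms, and in `C[C:8]1(C)[CH:6]=[N:7][S:2][C@@H:1]1c1ncco1` the atoms C8, C6, N7, S2 and C1 make up a new five-membered ring.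

The saddle point and the minima on both sides were optimised at B3LYP-D3(BJ)/def2-SVP, and every other level named here is a single point on those geometries. How high is the barrier to this step, and how far does the number differ from level to level? How much energy does the step set free at each level? What shift separates each single point from the geometry's own level?

Unless something else is named, an energy here is an electronic energy at B3LYP-D3(BJ)/def2-SVP in the gas phase, and a barrier is counted from the separated molecules.

The calculation assigns the step a barrier in electronic energy above the separated molecules at B3LYP-D3(BJ)/def2-SVP in the gas phase that comes to 5.7 kcal/mol. The first of the single points has a barrier in electronic energy above the separated molecules at B3LYP-D3(BJ)/def2-TZVP//B3LYP-D3(BJ)/def2-SVP in the gas phase that comes to 8.0 kcal/mol. The second gives the step a barrier in electronic energy above the separated molecules at M06-2X/def2-TZVP//B3LYP-D3(BJ)/def2-SVP in the gas phase that comes to 12.2 kcal/mol. From the third comes a barrier in electronic energy above the separated molecules at PBE0-D3(BJ)/def2-TZVP//B3LYP-D3(BJ)/def2-SVP in the gas phase that comes to 7.2 kcal/mol. The fourth yields a barrier in electronic energy above the separated molecules at ωB97M-V/def2-TZVP//B3LYP-D3(BJ)/def2-SVP in the gas phase that comes to 11.4 kcal/mol. The fifth closes the series with a barrier in electronic energy above the separated molecules at ωB97X-D/def2-TZVP//B3LYP-D3(BJ)/def2-SVP in the gas phase that comes to 12.7 kcal/mol.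

Now the reaction energies, taken in the same order of levels. The step as a whole has a reaction energy of -38.7 kcal/mol in electronic energy between the separate, relaxed molecules of the two sides at B3LYP-D3(BJ)/def2-SVP in the gas phase, and the first single point gives a reaction energy of -36.2 kcal/mol in electronic energy between the separate, relaxed molecules of the two sides at B3LYP-D3(BJ)/def2-TZVP//B3LYP-D3(BJ)/def2-SVP in the gas phase. The next two have a reaction energy of -42.3 kcal/mol in electronic energy between the separate, relaxed molecules of the two sides at M06-2X/def2-TZVP//B3LYP-D3(BJ)/def2-SVP in the gas phase and a reaction energy of -46.6 kcal/mol in electronic energy between the separate, relaxed molecules of the two sides at PBE0-D3(BJ)/def2-TZVP//B3LYP-D3(BJ)/def2-SVP in the gas phase. The closing pair is a reaction energy of -48.2 kcal/mol in electronic energy between the separate, relaxed molecules of the two sides at ωB97M-V/def2-TZVP//B3LYP-D3(BJ)/def2-SVP in the gas phase and a reaction energy of -44.1 kcal/mol in electronic energy between the separate, relaxed molecules of the two sides at ωB97X-D/def2-TZVP//B3LYP-D3(BJ)/def2-SVP in the gas phase.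

That leaves the shifts in the barrier, again in the same order. For the first single point, in electronic energy in the gas phase, the change from B3LYP-D3(BJ)/def2-SVP to B3LYP-D3(BJ)/def2-TZVP//B3LYP-D3(BJ)/def2-SVP raises the barrier, counted from the separated molecules, by 2.3 kcal/mol. For the second, in electronic energy in the gas phase, the change from B3LYP-D3(BJ)/def2-SVP to M06-2X/def2-TZVP//B3LYP-D3(BJ)/def2-SVP raises the barrier, counted from the separated molecules, by 6.5 kcal/mol. For the third, in electronic energy in the gas phase, the change from B3LYP-D3(BJ)/def2-SVP to PBE0-D3(BJ)/def2-TZVP//B3LYP-D3(BJ)/def2-SVP raises the barrier, counted from the separated molecules, by 1.5 kcal/mol. With the fourth, in electronic energy in the gas phase, the change from B3LYP-D3(BJ)/def2-SVP to ωB97M-V/def2-TZVP//B3LYP-D3(BJ)/def2-SVP raises the barrier, counted from the separated molecules, by 5.7 kcal/mol. And with the fifth, in electronic energy in the gas phase, the change from B3LYP-D3(BJ)/def2-SVP to ωB97X-D/def2-TZVP//B3LYP-D3(BJ)/def2-SVP raises the barrier, counted from the separated molecules, by 7.0 kcal/mol.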